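`CC(C)O[C-:5]([CH:3]=[CH2:8])[N+:6]#[C:1]C`

C1-C8 is the one bond that has to form in `CC(C)O[C-:5]([CH:3]=[CH2:8])[N+:6]#[C:1]C>>CC(C)O[C:5]1=[CH:3][CH2:8][C:1](C)=[N:6]1`, and none has to break. As drawn, from left to right, this step is a 1,5-electrocyclisation of a C-vinyl nitrile ylide.

Which groups sit on the reacting atoms? C1 carries a methyl group and stands in a triple bond to N6, which bears the formal positive charge. C5, bonded to N6, bears the formal negative charge and an isopropoxy group, and it is joined to C3 of the vinyl group, whose terminal carbon is C8. The product holds a five-membered ring. In that drawing, C1-N6 drops to a double bond, C3-C8 drops to a single bond and C5-C3 rises to a double bond, while C5-N6 is drawn single on both sides.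

How close do C1 and C8 stand at the saddle point? The optimised structure has C1-C8 at 2.48 Å at the transition state, and the ring closes with C1-C8 at 1.51 Å at the product end of the path. In the calculation, the saddle point is early.

By bond order is meant the Wiberg bond order in the IAO basis, by charge the IAO charge, at B3LYP-D3(BJ)/def2-SVP. How far has the new bond come? C1-C8 stands at 24% of its change in bond order at the transition state.

And the bonds around it? The same structure carries C5-C3 with a bond order of 1.26, C3-C8 with a bond order of 1.61 and C5-N6 with a bond order of 1.37.

Do the two ends of the new bond change their charge on the way? The calculation assigns a charge of -0.07 e on C1 at the reactant end of the path and a charge of -0.29 e on C8. Next come a charge of 0.00 e on C1 at the transition state and a charge of -0.29 e on C8.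

Does anything break up the route from one side to the other? The path has a single stage.

How high is the climb? Barriers are counted from the reactant at its lowest located minimum; unless something else is named they are given in free energy (low modes after Grimme, 1 M), in the gas phase, at ωB97M-V/def2-TZVP//B3LYP-D3(BJ)/def2-SVP. For this step the calculation gives a barrier of 8.9 kcal/mol in free energy (low modes after Grimme, 1 M) above the reactant at its lowest located minimum at ωB97M-V/def2-TZVP//B3LYP-D3(BJ)/def2-SVP in the gas phase.

Where does the step end? It closes with a reaction energy in free energy (low modes after Grimme, 1 M) between the separate, relaxed molecules of the two sides at ωB97M-V/def2-TZVP//B3LYP-D3(BJ)/def2-SVP in the gas phase that comes to -49.6 kcal/mol.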